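Which groups sit at the reacting atoms of `COC(=O)[C@@H:8]([CH3:6])[O:3][C:5](SC)=[S:2]>>COC(=O)[CH:8]=[CH2:6].CS[C:5](=[O:3])[SH:2]`? In the reactant `COC(=O)[C@@H:8]([CH3:6])[O:3][C:5](=[S:2])SC`, C8 bears one hydrogen, the methyl ester group, the methyl carbon C6 and the oxygen O3. H6 is one of the three hydrogens on C6. O3 links C8 to C5, and C5 bears the thione sulfur S2 and a methylsulfanyl group.

As drawn, from left to right, this step is a Chugaev elimination.

Which bonds are made and broken? H6 passes from C6 to S2: H6-C6 breaks and H6-S2 forms. C8-O3 breaks in the same step. At the saddle point the reacting atoms form a ring of six atoms.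

What is new in the products? Two molecules stand on the right, the ester `[CH2:6]=[CH:8]C(=O)OC` and `CS[C:5](=[O:3])[SH:2]`. C6-C8 rises to a double bond, and C6 is now a methylene end. O3-C5 rises to a double bond, with O3 bonded to C5 alone. C5-S2 drops to a single bond, and S2 now bears the former H6.

Electronic energies in the gas phase, barriers from the reactant at its lowest located minimum; both levels on geometries from B3LYP-D3(BJ)/def2-SVP.

Between M06-2X/def2-TZVP and ωB97M-V/def2-TZVP this step's barrier moves by -1.8 kcal/mol: from 47.4 kcal/mol to 45.6 kcal/mol.

That move has a median of -1.6 kcal/mol in its class (105 steps computed alike) and runs from -2.0 kcal/mol to -1.1 kcal/mol in eight of ten: this step lies inside that span.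

For a next step of this class computed alike, add the class's median to its barrier at M06-2X/def2-TZVP and allow 0.5 kcal/mol either way for the barrier at ωB97M-V/def2-TZVP: of the steps counted, eight of ten or more bear that out.

Two distances for this step: 1.8 kcal/mol between its barriers at M06-2X/def2-TZVP and at ωB97M-V/def2-TZVP as they stand, 0.2 kcal/mol once the median is added (45.8 kcal/mol): the latter is within the allowance.

The 105 steps counted include this step.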